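Two bonds form in `C[C:4]#[CH:8].N[CH:1]=[O:3]>>C[C:4]1=[CH:8][O:3][CH:1]1N`: C4-C1 and C8-O3. As drawn, propyne, an alkyne with a methyl group at one end and a hydrogen at the other, meets formamide across its carbonyl group. The product is a ring of four atoms, with one oxygen in it, a double bond between two ring carbons, and the amino group on the saturated ring carbon.

For the starting point of the path, the reactant end of the path is one complex in which the two partners lie side by side.

In the order reactant end of the path, transition state, product end, the bonds that change have these Wiberg orders (IAO basis, at B3LYP-D3(BJ)/def2-SVP): C4-C1 0.00, 0.20, 0.97; C8-O3 0.02, 0.80, 1.06; C1-O3 1.73, 1.31, 0.80; C4-C8 2.88, 1.95, 1.76.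

C8-O3 joins the hydrogen-bearing end of the alkyne to the carbonyl oxygen, and C4-C1 joins the methyl-bearing alkyne carbon to the carbon that holds the amino group. In the calculation, at the transition state C8-O3, which forms, has gone through 75% of its change in bond order, the most among the bonds that form or break, and C4-C1, which forms, through 21%, the least. A synchronicity of 1 would mean that the bonds that form or break (C4-C1 and C8-O3) have all gone through the same share of their change in bond order at the transition state; it is 0.43, and the bonds that only change their order are not counted in it.

The IAO charges on the labelled atoms, at B3LYP-D3(BJ)/def2-SVP, in e, again at the reactant end of the path, the transition state and the product end: C1 0.32, 0.29, 0.19; O3 -0.47, -0.27, -0.43; C8 -0.25, -0.09, 0.06; C4 -0.04, -0.37, -0.11.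

C4 is the alkyne carbon next to the methyl group, and O3 is the oxygen of the amide, which ends up as the ring oxygen between C8 and C1. On these two atoms, at the transition state C4 is more negative than at the reactant end of the path, by 0.33 e, and than at the product end, by 0.26 e; at the transition state O3 is more positive than at the reactant end of the path, by 0.20 e, and than at the product end, by 0.16 e.

The Wiberg orders of an atom's own changing bonds, summed at the reactant end of the path, then at the transition state, then at the product end: C4 (C4-C1 and C4-C8): 2.88, 2.15, 2.73, with its lowest value at the transition state; O3 (C8-O3 and C1-O3): 1.75, 2.11, 1.86, with its highest value at the transition state.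

Where a labelled atom with two or more changing bonds is more negative at the transition state than at either end of the path, the sum of these bonds' orders is lowest at the transition state, by 0.10 or more against both ends, in 95 of every 100 such atoms in the steps computed for this set as this one was, neither lowest nor highest by that much in 5, and highest in 0; C4 belongs to the 95 with the lowest sum at the transition state.

For the closing of the four-atom ring of reacting atoms, the computed result is a barrier in electronic energy above the separated molecules at ωB97M-V/def2-TZVP//B3LYP-D3(BJ)/def2-SVP in the gas phase that comes to 49.7 kcal/mol.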